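`C[Si](C)(C)[C@@H:6]1[C:1](=O)[CH:7]=[C:2]1c1ncco1`

The bonds that have to be made and broken all lie in the four-membered ring, C1-C6, C1-C7, C2-C6 and C7-C2, of `C[Si](C)(C)[C@@H:6]1[C:1](=O)[CH:7]=[C:2]1c1ncco1>>C[Si](C)(C)/[CH:6]=[C:2](/c1ncco1)[CH:7]=[C:1]=O`. As drawn, from left to right, this step is an electrocyclic ring opening of a cyclobutenone to a vinylketene. The reactant is a cyclobutenone whose ring runs from C6 to C1, on to C7 and C2, and back to C6. C1 is the ketone carbon and carries the oxygen. C7 bears one hydrogen and is double-bonded to C2. C2 carries the oxazole ring, attached through the ring carbon that lies between nitrogen and oxygen. C6 is the one saturated carbon of the four-membered ring: it bears one hydrogen and a trimethylsilyl group, and it is a stereocentre as drawn.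

C1-C6 breaks, and the four-membered ring opens at that point. No bond forms between atoms that are unbonded in the reactant. C1-C7 rises to a double bond, C2-C6 rises to a double bond, and C7-C2 drops to a single bond. The oxazole ring and the trimethylsilyl group hold none of the changing bonds.

The product is an open chain, and the oxazole is now the one ring in the molecule. New in it are the ketene unit, where C1 has double bonds to C7 and to the oxygen, and the alkene between C2 and C6. C6 is no longer a stereocentre: it bears its hydrogen and the trimethylsilyl group, drawn trans to the oxazole ring on C2 and cis to C7.

Gas phase, electronic energies, barriers from the reactant at its lowest located minimum; the geometries come from B3LYP-D3(BJ)/def2-SVP. At B3LYP/def2-SVP this step's barrier is 23.7 kcal/mol, at B3LYP-D3(BJ)/def2-SVP 23.2 kcal/mol: a move by -0.5 kcal/mol. Eight of ten of the 578 steps of its class computed alike show a move between -1.3 kcal/mol and +0.1 kcal/mol, with a median of -0.5 kcal/mol: this step lies inside that span. A small median move, -0.5 kcal/mol: on a next step of this class computed alike allow for 0.8 kcal/mol around the barrier at B3LYP/def2-SVP with the median added: so near the sum came to the barrier at B3LYP-D3(BJ)/def2-SVP in eight of ten or more of these steps. For this step too the sum came within the allowance: 23.2 kcal/mol, 0.0 kcal/mol from its barrier at B3LYP-D3(BJ)/def2-SVP.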